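For the step `CCO[C:7]1=[CH:3][C@@H:9](c2ccccc2)[S:8](=O)(=O)[CH2:6]1>>CCO[C:7](/[CH:3]=[CH:9]\c1ccccc1)=[CH2:6].O=[S:8]=O`, how high is the barrier, how long are the two carbon-sulfur bonds at the transition state, and where along the path does that transition state stand?

The forecaster reasoned that these two bonds would be unequal partners. C9 carries the phenyl group and C6 is a plain methylene. The forecaster expected the phenyl ring to stabilise the radical or allylic character growing at C9 as C9-S8 stretches. It reasoned that C9-S8 would therefore stretch further than C6-S8 at the transition state, with the bond at the phenyl carbon leading.

The ring has five atoms, S8, C6, C7, C3 and C9, and the ethoxy group stands on C7. As drawn, C9-S8 and C6-S8 break, C3-C7 drops to a single bond, C9-C3 and C7-C6 each rise to a double bond, and S8 departs with its two oxygens as sulfur dioxide. As drawn, from left to right, this step is a cheletropic loss of sulfur dioxide from a 3-sulfolene to a diene.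

The forecaster thought that the ethoxy group would enrich the forming diene and mildly ease the shift of electrons. It reasoned that the electron-poor sulfur centre would depart readily as stable sulfur dioxide. The forecaster judged that the price of breaking two carbon-sulfur bonds would be set against the gain of conjugation. It expected the phenyl and ethoxy groups to lower the barrier relative to the unsubstituted parent. The forecaster reasoned that bond breaking would be only partly advanced at the transition state, and it concluded that the transition state should be central. It guessed a figure for the barrier and a length for each of the two stretched bonds.

Now the height of the climb. What follows is electronic energy at ωB97M-V/def2-TZVP on geometries from B3LYP-D3(BJ)/def2-SVP in the gas phase wherever nothing else is named, with each barrier counted from the minimum at the reactant end of the path. On the geometries optimised at B3LYP-D3(BJ)/def2-SVP, the saddle point's and those of the minima on both sides, the barrier in electronic energy above the minimum at the reactant end of the path in the gas phase comes to 15.1 kcal/mol at B3LYP-D3(BJ)/def2-SVP, 17.3 kcal/mol at B3LYP/6-31G(d), 24.5 kcal/mol at ωB97X-D/def2-SVP, 29.7 kcal/mol at ωB97X-D/def2-TZVP and 30.6 kcal/mol at ωB97M-V/def2-TZVP. The blind forecast of 31.0 kcal/mol for the barrier in electronic energy above the minimum at the reactant end of the path at ωB97M-V/def2-TZVP//B3LYP-D3(BJ)/def2-SVP in the gas phase lies 0.4 kcal/mol over the calculated value and counts as a hit. For the step as a whole the calculation has an 11.9 kcal/mol reaction energy in electronic energy between the minima at the two ends of the path at ωB97M-V/def2-TZVP//B3LYP-D3(BJ)/def2-SVP in the gas phase.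

Next comes the geometry of the saddle point, which has a single imaginary frequency of 236i cm-1. Take the bond at the phenyl carbon. The reactant has a C9-S8 distance of 1.88 Å at the reactant end of the path, and the optimised saddle point has a C9-S8 distance of 2.51 Å at the transition state. The forecast of 2.50 Å for C9-S8 is 0.01 Å shorter than the calculated value and counts as a hit. At the methylene end, the reactant has a C6-S8 distance of 1.83 Å at the reactant end of the path, and the saddle point has a C6-S8 distance of 2.05 Å at the transition state. The forecast of 2.25 Å for C6-S8 is 0.20 Å longer than the calculated value. The motion across the saddle point is shared out as well: C9-S8 makes up 62% of the stretching of the two breaking bonds in the imaginary mode, and C6-S8 makes up 38% of the stretching of the two breaking bonds in the imaginary mode.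

Charges are IAO charges and bond orders are Wiberg bond orders in the IAO basis, at B3LYP-D3(BJ)/def2-SVP. The bond order of C6-S8 at the transition state, 0.54, is larger than that of C9-S8, 0.24. In the carbon chain of the ring, the saddle point shows C9-C3 with a bond order of 1.37 at the transition state, C7-C6 with a bond order of 1.17 and C3-C7 with a bond order of 1.44. Among the charges, the path pairs S8 with a charge of 1.89 e at the reactant end of the path with S8 with a charge of 1.51 e at the transition state. At the phenyl carbon, the calculation sets C9 with a charge of -0.28 e at the reactant end of the path beside C9 with a charge of -0.13 e at the transition state.

Where, then, does the saddle point stand on the path? Along the path the bonds change in one stage. Along the path C9-S8 changes before C6-S8. C9-S8 has made 65% of its change in bond order at the transition state, and C6-S8 has made 32% of its change in bond order. The two breaking bonds have made 48% of their change in bond order on average, with a synchronicity of 0.65 at the transition state. The blind forecast that the transition state would be central holds: this is a central transition state.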